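We put the two molecules on the board and look at what sits on the atoms that matter: `C[C:7]1=[CH:8]C[CH:3]=[CH:1]1.CN(C)C(=O)[C:6]#[CH:2]>>CN(C)C(=O)[C:6]1=[CH:2][C@@H:8]2C[C@H:3]1[CH:1]=[C:7]2C`. In `C[C:7]1=[CH:8]C[CH:3]=[CH:1]1`, a ring of five carbons, a methyl group sits on C7, right next to C8, and the methylene carbon stands between C8 and C3. In `[CH:2]#[C:6]C(=O)N(C)C` the dimethylamide group, joined through its carbonyl carbon, sits on C6, and C2 at the far end of the triple bond carries a hydrogen. Two bonds must form, C8-C2 and C3-C6. In the product C7-C1 rises to a double bond, C8-C7 and C1-C3 each drop to a single bond, and C2-C6 ends as a double bond.

The step drawn here, read from left to right, is a Diels-Alder reaction with an alkyne as the dienophile.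

Turning an acyl group about its bond to the alkyne carbon can give more than one saddle point, and only one of them is given here, so its barrier is not shown to be the lowest; a check of eight reactions of amide, aldehyde, trifluoromethyl ketone and diester alkynes (b3lyp-d3bj with def2-svp, up to five starts each) found two to four, the two lowest about the same in height on six, close on two.

What would one expect from these structures alone? The forecaster reasoned that the ring would hold the diene ready to react at no conformational cost. It thought the carbonyl would make the triple bond a reasonable electron acceptor. The forecaster reasoned that the methyl group on C7 would narrow the frontier gap a little. It judged an amide to be a milder activator than an ester. It expected an alkyne to react somewhat less readily than the matching alkene. From these points the forecaster inferred a number for the barrier. For the reaction energy, the forecaster reasoned that two pi bonds would be traded for two new sigma bonds. It expected a release of energy, and it thought the bicyclic product and the retained amide conjugation would moderate the gain.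

Before any energy goes on the board, we fix the setting, unless another is named: electronic energy, ωB97M-V/def2-TZVP//B3LYP-D3(BJ)/def2-SVP, the gas phase, with a barrier measured from the separated molecules. For the climb to the saddle point, the calculation finds a 16.1 kcal/mol barrier at ωB97M-V/def2-TZVP//B3LYP-D3(BJ)/def2-SVP in the gas phase, in electronic energy, above the separated molecules. The blind forecast of 14.0 kcal/mol for the barrier in electronic energy above the separated molecules at ωB97M-V/def2-TZVP//B3LYP-D3(BJ)/def2-SVP in the gas phase lies 2.1 kcal/mol under the calculated value.

Now we go up the ladder of kinds of energy, one rung at a time. The next rung is a 17.2 kcal/mol barrier at ωB97M-V/def2-TZVP//B3LYP-D3(BJ)/def2-SVP in the gas phase, in electronic energy with zero-point energy, above the separated molecules. The enthalpy of activation is the enthalpy difference between the saddle point and the separated molecules: electronic energy plus zero-point energy, plus the thermal energy of vibration, rotation and translation, plus the pressure-volume term. For our step we write a 16.9 kcal/mol barrier at ωB97M-V/def2-TZVP//B3LYP-D3(BJ)/def2-SVP in the gas phase, in enthalpy, above the separated molecules. The barrier, counted from the separated molecules, moves by 0.8 kcal/mol when enthalpy takes the place of electronic energy at B3LYP-D3(BJ)/def2-SVP in the gas phase: the two values count as about the same.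

Free energy comes next, and here the calculation has a 29.3 kcal/mol barrier at ωB97M-V/def2-TZVP//B3LYP-D3(BJ)/def2-SVP in the gas phase, in free energy (harmonic, 1 atm), above the separated molecules. The barrier, counted from the separated molecules, rises by 13.2 kcal/mol when free energy (harmonic, 1 atm) takes the place of electronic energy at B3LYP-D3(BJ)/def2-SVP in the gas phase. Next, for the low modes, we have a 30.5 kcal/mol barrier at ωB97M-V/def2-TZVP//B3LYP-D3(BJ)/def2-SVP in the gas phase, in free energy (low modes after Grimme, 1 atm), above the separated molecules. The final change is the standard state, and there the two treatments stand at a 27.4 kcal/mol barrier at ωB97M-V/def2-TZVP//B3LYP-D3(BJ)/def2-SVP in the gas phase, in free energy (harmonic, 1 M), above the separated molecules and a 28.6 kcal/mol barrier at ωB97M-V/def2-TZVP//B3LYP-D3(BJ)/def2-SVP in the gas phase, in free energy (low modes after Grimme, 1 M), above the separated molecules.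

Where does the step lead? It ends with a -37.6 kcal/mol reaction energy at ωB97M-V/def2-TZVP//B3LYP-D3(BJ)/def2-SVP in the gas phase, in electronic energy, between the separate, relaxed molecules of the two sides. The blind forecast of -32.0 kcal/mol for the reaction energy in electronic energy between the separate, relaxed molecules of the two sides at ωB97M-V/def2-TZVP//B3LYP-D3(BJ)/def2-SVP in the gas phase lies 5.6 kcal/mol over the calculated value. Next comes a -32.3 kcal/mol reaction energy at ωB97M-V/def2-TZVP//B3LYP-D3(BJ)/def2-SVP in the gas phase, in electronic energy, between the minima at the two ends of the path. We also note a -30.9 kcal/mol reaction energy at B3LYP-D3(BJ)/def2-SVP in the gas phase, in electronic energy, between the minima at the two ends of the path.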